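The forecaster's first thought was of a small nitrogen ring with a hydroxyl group on it, meeting a plain alkene, in the reaction `CC1(C)[NH:2][CH:4]1[OH:8].C[CH:1]=[CH2:5]>>CC(C)([NH:2][CH:1](C)[CH3:5])[CH:4]=[O:8]`. Partner A is `CC1(C)[NH:2][CH:4]1[OH:8]`, which bears N2, C4, O8 and H8, and partner B is `[CH2:5]=[CH:1]C`, which bears C1 and C5.

A chemist reading this scheme looks for what has to move. The ring of partner A has three atoms: N2, C4 and the carbon with the two methyl groups. C4 carries the hydroxyl group, O8-H8. On the right of the arrow that ring is gone. N2-C4 breaks and C1-N2 forms, so the nitrogen ends up on the inner alkene carbon. O8-H8 breaks and C5-H8 forms, so the end carbon C5 becomes a methyl group. C4-O8 rises to a double bond and C1-C5 drops to a single bond. The product holds an aldehyde and an amine, both on the carbon with the two methyl groups. Nothing else in the drawing changes: N2 keeps its hydrogen, and the methyl groups come through untouched.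

The forecaster pictured the six atoms C1, C5, H8, O8, C4 and N2 as one ring at the saddle point. The forecaster reasoned that an alkene with only a methyl group would offer little help, and that the nitrogen of a small ring would be a modest attacker. It reasoned that handing a hydrogen from oxygen to a simple alkene carbon should be costly. The forecaster argued that opening the ring and making the carbonyl should pay back part of that cost. From that balance the forecaster inferred a figure for the barrier. The forecaster expected C1-N2 to stay long at the saddle point, because nitrogen attack on such an alkene should come late along that bond. It reasoned that N2-C4 should already be well stretched, because the ring should start to open early. The forecaster expected the hydrogen transfer to be partway done. The forecaster concluded that the saddle point would be central.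

Now the calculated structures, beginning with the new bond between the two partners. The calculation has C1-N2 measuring 1.86 Å at the transition state and C1-N2 measuring 1.46 Å at the product end of the path. The blind forecast of 2.10 Å for C1-N2 at the transition state is 0.24 Å longer than the calculated value. The ring bond comes next. The optimised structures have N2-C4 measuring 1.45 Å at the reactant end of the path and N2-C4 measuring 1.53 Å at the transition state. The forecast of 1.95 Å for N2-C4 is 0.42 Å longer than the calculated value.

Next comes the hydrogen on its way from O8 to C5. On the oxygen side the computed path has O8-H8 measuring 0.97 Å at the reactant end of the path and O8-H8 measuring 1.16 Å at the transition state. On the carbon side it has C5-H8 measuring 1.47 Å and C5-H8 measuring 1.10 Å at the product end of the path.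

Before any comparison of bonds, a word on the yardstick: bond orders are Wiberg bond orders in the IAO basis and charges are IAO charges, at B3LYP-D3(BJ)/def2-SVP. The two new bonds carry a bond order of 0.53 for C1-N2 at the transition state and a bond order of 0.37 for C5-H8. The two bonds on their way out carry a bond order of 0.49 for O8-H8 and a bond order of 0.83 for N2-C4. The carbonyl bond and the alkene bond carry a bond order of 1.17 for C4-O8 and a bond order of 1.29 for C1-C5. Put as distance travelled, C1-N2 has covered 53% of the way to its product bond order, and C5-H8 has covered 37% of the way to its product bond order. On the same scale, O8-H8 has covered 40% of the way to its product bond order, and N2-C4 has covered 15% of the way to its product bond order. The four forming and breaking bonds have made 36% of their change in bond order on average. The blind forecast that the transition state would be central does not hold: this is an early transition state. The path has a single stage. As for the sequence, along the path N2-C4 lags behind C1-N2, and along the path O8-H8 and C5-H8 change together.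

The charges show who gives and who takes. Partner A has given up 0.12 e of charge at the transition state, and partner B has taken up 0.12 e of charge at the transition state. At the nitrogen the path shows a charge of -0.46 e on N2 at the reactant end of the path and a charge of -0.29 e on N2 at the transition state. At C5 it shows a charge of -0.31 e on C5 at the reactant end of the path and a charge of -0.55 e on C5 at the transition state. At the inner carbon it shows a charge of -0.10 e on C1 at the reactant end of the path and a charge of 0.06 e on C1 at the transition state.

That leaves the energies. Unless something else is named, an energy here is an electronic energy at ωB97M-V/def2-TZVP on geometries from B3LYP-D3(BJ)/def2-SVP in the gas phase, and a barrier is counted from the separated molecules. The orbitals of the two partners come in here. The gap from the HOMO of partner A to the LUMO of partner B at B3LYP-D3(BJ)/def2-SVP, 7.0 eV, is smaller than the gap from the HOMO of partner B to the LUMO of partner A at B3LYP-D3(BJ)/def2-SVP, 8.3 eV. Then there is the price of bending each molecule into shape. The electronic distortion energy of partner A at B3LYP-D3(BJ)/def2-SVP in the gas phase, 18.1 kcal/mol, is smaller than that of partner B, 22.8 kcal/mol. In the calculation's split of the climb, the 18.1 kcal/mol of electronic energy to distort partner A, the 22.8 kcal/mol of electronic energy to distort partner B and the electronic interaction energy of -11.5 kcal/mol between them add up to the barrier of 29.4 kcal/mol in electronic energy above the separated molecules at B3LYP-D3(BJ)/def2-SVP in the gas phase. For the height of the step itself, the barrier in electronic energy above the separated molecules in the gas phase, always with the saddle point and the minima on both sides as optimised at B3LYP-D3(BJ)/def2-SVP, comes to 29.4 kcal/mol at B3LYP-D3(BJ)/def2-SVP, 37.3 kcal/mol at M06-2X/def2-TZVP and 36.6 kcal/mol at ωB97M-V/def2-TZVP. The blind forecast of 34.0 kcal/mol for the barrier in electronic energy above the separated molecules at ωB97M-V/def2-TZVP//B3LYP-D3(BJ)/def2-SVP in the gas phase lies 2.6 kcal/mol under the calculated value.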